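I read the drawing before anything else: `COC(=O)C[C:9]#[N+:5][S-:4].c1csc([C:6]#[CH:7])c1>>COC(=O)C[c:9]1[n:5][s:4][cH:7][c:6]1-c1cccs1`. C9 carries a methylene, and that methylene carries the methyl ester. C9 is triply bonded to N5. N5 bears the formal plus charge and is bonded to S4, which bears the formal minus charge. On the other partner, C6 carries the thienyl ring and C7 carries one hydrogen. I commit to the pairing as drawn: C9-C6 forms and S4-C7 forms. The product holds a new five-membered ring.

The step drawn here, read from left to right, is a 1,3-dipolar cycloaddition of a nitrile sulfide to an alkyne.

What would one expect from these structures alone? The forecaster reasoned that the dipole would start high in energy with a weak nitrogen-sulfur bond. It judged the ester methylene on C9 to be almost innocent. The forecaster pictured the thienyl ring beside the new bond at C6 as a cost to this pairing. It expected an early transition state and a barrier kept down by the high start. The forecaster expected the step to release energy. It argued that two new sigma bonds and a new ring would outweigh a weak pi system and an alkyne.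

Now I want the height of the saddle point. What follows is electronic energy at ωB97M-V/def2-TZVP on geometries from B3LYP-D3(BJ)/def2-SVP in the gas phase wherever nothing else is named, with each barrier counted from the separated molecules. The calculation gives a barrier of 8.3 kcal/mol in electronic energy above the separated molecules at ωB97M-V/def2-TZVP//B3LYP-D3(BJ)/def2-SVP in the gas phase.

The blind forecast of 12.5 kcal/mol for the barrier in electronic energy above the separated molecules at ωB97M-V/def2-TZVP//B3LYP-D3(BJ)/def2-SVP in the gas phase lies 4.2 kcal/mol over the calculated value.

Where does the count begin? I have two partners, and they can also sit together as a complex. That start gives a barrier of 15.9 kcal/mol in electronic energy above the complex of the two partners at ωB97M-V/def2-TZVP//B3LYP-D3(BJ)/def2-SVP in the gas phase.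

I check the distance between the two zeros at the level of the geometries. Counted from the complex of the two partners the barrier in electronic energy at B3LYP-D3(BJ)/def2-SVP in the gas phase is 10.4 kcal/mol higher than counted from the separated molecules. One caution: in a basis of this size each partner borrows the other's basis functions once the two are close, which lowers the complex and the transition state by a few kcal/mol against the separated molecules (basis-set superposition).

Next I keep every geometry fixed and change only the method. With the saddle point and the minima on both sides kept as optimised at B3LYP-D3(BJ)/def2-SVP, the barrier in electronic energy above the separated molecules in the gas phase comes to 3.5 kcal/mol at B3LYP-D3(BJ)/def2-SVP, 8.7 kcal/mol at M06-2X/6-311+G(d,p), 11.0 kcal/mol at ωB97X-D/def2-TZVP and 8.3 kcal/mol at ωB97M-V/def2-TZVP.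

I take each shift in turn. For the first, in electronic energy in the gas phase, the change from B3LYP-D3(BJ)/def2-SVP to M06-2X/6-311+G(d,p)//B3LYP-D3(BJ)/def2-SVP raises the barrier, counted from the separated molecules, by 5.2 kcal/mol. For the second, in electronic energy in the gas phase, the change from B3LYP-D3(BJ)/def2-SVP to ωB97X-D/def2-TZVP//B3LYP-D3(BJ)/def2-SVP raises the barrier, counted from the separated molecules, by 7.5 kcal/mol.

Last comes the place where the step leads. The path ends with a reaction energy of -81.4 kcal/mol in electronic energy between the minima at the two ends of the path at ωB97M-V/def2-TZVP//B3LYP-D3(BJ)/def2-SVP in the gas phase. It also shows a reaction energy of -72.6 kcal/mol in electronic energy between the minima at the two ends of the path at B3LYP-D3(BJ)/def2-SVP in the gas phase. The separate molecules show a reaction energy of -88.8 kcal/mol in electronic energy between the separate, relaxed molecules of the two sides at ωB97M-V/def2-TZVP//B3LYP-D3(BJ)/def2-SVP in the gas phase.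

The blind forecast of -66.0 kcal/mol for the reaction energy in electronic energy between the separate, relaxed molecules of the two sides at ωB97M-V/def2-TZVP//B3LYP-D3(BJ)/def2-SVP in the gas phase lies 22.8 kcal/mol over the calculated value.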